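`N#Cc1cccc([C@@H:7]([O:9][CH:8]=[CH2:5])[CH:1]=[CH2:2])c1`

Two events define this step: C5-C2 forms and O9-C7 breaks. In the reactant `N#Cc1cccc([C@@H:7]([O:9][CH:8]=[CH2:5])[CH:1]=[CH2:2])c1`, C7 carries the cyanophenyl ring, the vinyl group made of C1 and C2, and the oxygen O9, which is in turn bound to the vinyl group made of C8 and C5. In the product `N#Cc1cccc(/[CH:7]=[CH:1]\[CH2:2][CH2:5][CH:8]=[O:9])c1`, O9 belongs to an aldehyde at C8. C8-O9 rises to a double bond, and C7-C1 rises to a double bond as well. C5-C8 drops to a single bond, and C1-C2 drops to a single bond. At the transition state the reacting atoms form a ring of six atoms in a chair shape.

How high is the barrier of this rearrangement, and how does the figure depend on the kind of energy quoted and on the point from which it is counted? A convention is needed at this point: the level is ωB97M-V/def2-TZVP//B3LYP-D3(BJ)/def2-SVP in the gas phase and the energies are given in electronic energy, unless something else is named; a barrier is counted from the reactant at its lowest located minimum. Under it the saddle point stands at a barrier of 31.8 kcal/mol in electronic energy above the reactant at its lowest located minimum at ωB97M-V/def2-TZVP//B3LYP-D3(BJ)/def2-SVP in the gas phase.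

The kinds of energy are taken in turn. Including the vibrational ground state leads to a barrier of 30.7 kcal/mol in electronic energy with zero-point energy above the reactant at its lowest located minimum at ωB97M-V/def2-TZVP//B3LYP-D3(BJ)/def2-SVP in the gas phase. For the thermal step, going from electronic energy to enthalpy at B3LYP-D3(BJ)/def2-SVP in the gas phase lowers the barrier, counted from the reactant at its lowest located minimum, by 1.5 kcal/mol. With the harmonic entropy included, going from electronic energy to free energy (harmonic, 1 atm) at B3LYP-D3(BJ)/def2-SVP in the gas phase moves the barrier, counted from the reactant at its lowest located minimum, by 0.0 kcal/mol, which counts as about the same. The treatment after Grimme gives each vibration an entropy lying between that of a harmonic oscillator and that of a free rotor, approaching the rotor as the vibration softens, while zero-point energy and enthalpy remain harmonic. With it the calculation yields a barrier of 31.5 kcal/mol in free energy (low modes after Grimme, 1 atm) above the reactant at its lowest located minimum at ωB97M-V/def2-TZVP//B3LYP-D3(BJ)/def2-SVP in the gas phase.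

The starting point of the count is a separate matter. The path from the saddle point ends on the reactant side in a minimum of its own, and counting from there gives a barrier of 28.5 kcal/mol in electronic energy above the minimum at the reactant end of the path at ωB97M-V/def2-TZVP//B3LYP-D3(BJ)/def2-SVP in the gas phase.

What remains is the standard state, and the harmonic value for it is a barrier of 31.8 kcal/mol in free energy (harmonic, 1 M) above the reactant at its lowest located minimum at ωB97M-V/def2-TZVP//B3LYP-D3(BJ)/def2-SVP in the gas phase.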